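`C1[CH2:6][CH:9]([c:7]2[c:8]([c:13]([OH:10])n[o:12]2)-[c:1]2[cH:5]ccc3ccc[cH:3][c:4]23)CCN1`

On both sides of this step the same atoms keep the same bonds: a naphthalene, an isoxazole, and a piperidine ring hanging from the isoxazole by its ring carbon C9. We put it on the board once, as start and end look alike: `C1[CH2:6][CH:9]([c:7]2[c:8]([c:13]([OH:10])n[o:12]2)-[c:1]2[cH:5]ccc3ccc[cH:3][c:4]23)CCN1`. The single bond C8-C1 joins the naphthalene to the isoxazole, and that is the bond we watch. What happens here is a turn around the bond that joins two aromatic rings, by way of the flat form. We take every shape and every energy that follows from a single source. The source of the geometries and energies is OrbMol v2, which is a neural network potential. Now we stand on the axis and name the neighbours. Around C8-C1, C13 bears a hydroxy group, C7 bears a branched alkyl carbon, C4 belongs to a fused ring and C5 bears a hydrogen. In the flat form C13 lines up with C5, and C7 with C4.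

The drawing leaves us with questions. How far must the axis turn between the minima? Which pair of atoms comes nearest on each side of the passage? Does the angle at C8 open to make room? Does the piperidine stay still while the rings go by? How much energy does the passage ask for, and do the two ends sit level?

Let us walk it. The twist about C8-C1 runs from about 65° in the first minimum to 7° in the transition structure and to about 60° in the second minimum. At the transition state the dihedral angle C13-C8-C1-C4 comes to 168°. At the transition state, where C13 meets C5, O10···H5 is down to 1.96 Å. Where C7 passes C4, the nearest approach is H9···H3 at 1.75 Å. The angle C13-C8-C1 reads 123° in the transition state, against 126° in the first minimum and 128° in the second minimum. C7-C9 turns as well on the way; the dihedral angle O12-C7-C9-C6 measures -23° at the saddle.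

With the shapes on the board, we note where our numbers are anchored. The potential was trained to match ωB97M-V with def2-TZVPD. The energies come next. Barriers start from the starting form, as gas-phase electronic energy. Going up from the first minimum, the passage meets a barrier of 18.2 kcal/mol. The path began from a single initial conformer. The end lies at 0.7 kcal/mol against the start, which counts as level. Only this passage was computed, not the one that brings C13 past C4.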